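Start with what has to be made and broken in `[CH3:4][OH:1].CC(C)[CH:9]=[O:8]>>[CH2:4]=[O:1].CC(C)[CH2:9][OH:8]`. H4-C9 and H1-O8 form; H4-C4 and O1-H1 break. C4-O1 rises to a double bond and C9-O8 drops to a single bond. H4 goes from C4 to C9, and H1 goes from O1 to O8.

As drawn, from left to right, this step is an uncatalysed transfer of two hydrogens from an alcohol to a carbonyl group.

Open points for these notes: how high is the saddle point, in which kind of energy, and counted from where? It is one saddle point with several correct numbers, and I need a convention to begin with. What follows is electronic energy at ωB97M-V/def2-TZVP on geometries from B3LYP-D3(BJ)/def2-SVP in the gas phase wherever nothing else is named, with each barrier counted from the separated molecules. On that footing the calculation places the saddle point at a barrier of 30.5 kcal/mol in electronic energy above the separated molecules at ωB97M-V/def2-TZVP//B3LYP-D3(BJ)/def2-SVP in the gas phase.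

Now the kinds of energy, one at a time, for the same saddle point and the same zero. With the zero-point term included, the step has a barrier of 28.3 kcal/mol in electronic energy with zero-point energy above the separated molecules at ωB97M-V/def2-TZVP//B3LYP-D3(BJ)/def2-SVP in the gas phase. Enthalpy comes next, with a barrier of 27.1 kcal/mol in enthalpy above the separated molecules at ωB97M-V/def2-TZVP//B3LYP-D3(BJ)/def2-SVP in the gas phase. For harmonic free energy on the pressure scale, the computed figure is a barrier of 40.1 kcal/mol in free energy (harmonic, 1 atm) above the separated molecules at ωB97M-V/def2-TZVP//B3LYP-D3(BJ)/def2-SVP in the gas phase.

Note on low modes after Grimme: each vibration's entropy is placed between that of a harmonic oscillator and that of a free rotor, the softer the vibration the closer to the rotor, while zero-point energy and enthalpy stay harmonic. That treatment gives a barrier of 40.4 kcal/mol in free energy (low modes after Grimme, 1 atm) above the separated molecules at ωB97M-V/def2-TZVP//B3LYP-D3(BJ)/def2-SVP in the gas phase.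

The last switch is the standard state, from a pressure scale to a concentration scale. The harmonic treatment on the concentration scale gives a barrier of 38.2 kcal/mol in free energy (harmonic, 1 M) above the separated molecules at ωB97M-V/def2-TZVP//B3LYP-D3(BJ)/def2-SVP in the gas phase. The treatment after Grimme on that scale gives a barrier of 38.5 kcal/mol in free energy (low modes after Grimme, 1 M) above the separated molecules at ωB97M-V/def2-TZVP//B3LYP-D3(BJ)/def2-SVP in the gas phase.

Where else can the count of the barrier start? The calculation has a barrier of 36.9 kcal/mol in electronic energy above the complex of the two partners at ωB97M-V/def2-TZVP//B3LYP-D3(BJ)/def2-SVP in the gas phase. The zero-point version is a barrier of 33.1 kcal/mol in electronic energy with zero-point energy above the complex of the two partners at ωB97M-V/def2-TZVP//B3LYP-D3(BJ)/def2-SVP in the gas phase. For enthalpy I note a barrier of 31.7 kcal/mol in enthalpy above the complex of the two partners at ωB97M-V/def2-TZVP//B3LYP-D3(BJ)/def2-SVP in the gas phase. Harmonic free energy gives a barrier of 35.7 kcal/mol in free energy (harmonic, 1 atm) above the complex of the two partners at ωB97M-V/def2-TZVP//B3LYP-D3(BJ)/def2-SVP in the gas phase. The treatment after Grimme gives a barrier of 34.9 kcal/mol in free energy (low modes after Grimme, 1 atm) above the complex of the two partners at ωB97M-V/def2-TZVP//B3LYP-D3(BJ)/def2-SVP in the gas phase.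

How far apart do the two zeros lie? Counted from the complex of the two partners the barrier in electronic energy at B3LYP-D3(BJ)/def2-SVP in the gas phase is 10.2 kcal/mol higher than counted from the separated molecules. Keep basis-set superposition in mind: with a double-zeta basis, partners that sit close use each other's basis functions, so the complex and the saddle point both come out a few kcal/mol too low relative to the separated molecules.

Where does the step lead? The path has a reaction energy in electronic energy between the minima at the two ends of the path at B3LYP-D3(BJ)/def2-SVP in the gas phase that comes to 7.8 kcal/mol. It also has a reaction energy in electronic energy between the minima at the two ends of the path at ωB97M-V/def2-TZVP//B3LYP-D3(BJ)/def2-SVP in the gas phase that comes to 6.9 kcal/mol.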